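Start with what is drawn. In `N#C[C:5]#[N+:3][O-:1]` the carbon C5 carries a cyano group and is tied to N3, which bears the formal positive charge, with the negatively charged O1 at the end. In `COC(=O)[C:9](SC)=[CH2:2]` the alkene runs from the unsubstituted methylene C2 to C9, and C9 carries both a methylthio group and a methyl ester. To reach `COC(=O)[C@@:9]1(SC)[O:1][N:3]=[C:5](C#N)[CH2:2]1`, C5-C2 forms and O1-C9 forms. The product holds a ring of five atoms, with C9 as a centre that has four non-hydrogen neighbours.

The forecaster reasoned that the cyano group would make the dipole quite reactive. It reasoned that additions of this kind to plain alkenes should need little activation. It expected the bond to the fully substituted C9 to add some cost to the climb. For the reaction energy, the forecaster argued that trading two pi bonds for two sigma bonds should release a lot of energy. It thought that the lost conjugation of the alkene with the ester and of the cyano group with the dipole would trim that release, and that the quaternary centre would take a bit away as well.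

Now to the energies, and a word on bookkeeping: what follows is electronic energy at ωB97M-V/def2-TZVP on geometries from B3LYP-D3(BJ)/def2-SVP in the gas phase wherever nothing else is named, with each barrier counted from the separated molecules. For the saddle point, whose reacting atoms form a ring of five atoms and whose ester carbonyl is s-trans to the reacting double bond, the calculation finds an 8.4 kcal/mol barrier in electronic energy above the separated molecules at ωB97M-V/def2-TZVP//B3LYP-D3(BJ)/def2-SVP in the gas phase. On that height: the blind forecast of 12.0 kcal/mol for the barrier in electronic energy above the separated molecules at ωB97M-V/def2-TZVP//B3LYP-D3(BJ)/def2-SVP in the gas phase lies 3.6 kcal/mol over the calculated value. Across the whole step there is a reaction energy in electronic energy between the separate, relaxed molecules of the two sides at ωB97M-V/def2-TZVP//B3LYP-D3(BJ)/def2-SVP in the gas phase that comes to -51.5 kcal/mol. The blind forecast of -40.0 kcal/mol for the reaction energy in electronic energy between the separate, relaxed molecules of the two sides at ωB97M-V/def2-TZVP//B3LYP-D3(BJ)/def2-SVP in the gas phase lies 11.5 kcal/mol over the calculated value.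

The same saddle point can be quoted in other kinds of energy. With the vibrations at their lowest level counted in, going from electronic energy to electronic energy with zero-point energy at B3LYP-D3(BJ)/def2-SVP in the gas phase moves the barrier, counted from the separated molecules, by 0.1 kcal/mol, which counts as about the same. The enthalpy of activation is the heat content of the transition state minus that of the starting molecules, thermal energy of motion included. For this step, going from electronic energy to enthalpy at B3LYP-D3(BJ)/def2-SVP in the gas phase moves the barrier, counted from the separated molecules, by 0.3 kcal/mol, which counts as about the same. The next kind is the one that a rate depends on, and going from electronic energy to free energy (harmonic, 1 atm) at B3LYP-D3(BJ)/def2-SVP in the gas phase raises the barrier, counted from the separated molecules, by 11.2 kcal/mol. That leaves a 19.6 kcal/mol barrier in free energy (harmonic, 1 atm) above the separated molecules at ωB97M-V/def2-TZVP//B3LYP-D3(BJ)/def2-SVP in the gas phase. With the soft vibrations handled differently, the result is a 20.2 kcal/mol barrier in free energy (low modes after Grimme, 1 atm) above the separated molecules at ωB97M-V/def2-TZVP//B3LYP-D3(BJ)/def2-SVP in the gas phase. Changing the standard state of that last figure gives an 18.3 kcal/mol barrier in free energy (low modes after Grimme, 1 M) above the separated molecules at ωB97M-V/def2-TZVP//B3LYP-D3(BJ)/def2-SVP in the gas phase.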